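The forecaster had the structures in front of it, the list of bonds that change, the level and the medium, and it had no number from the calculation. Drawn with labels on the reacting atoms, the step is `CO[C@H:7]1[C:1](=O)[CH:4]=[C:5]1C1CCCC1>>CO/[CH:7]=[C:5](/C1CCCC1)[CH:4]=[C:1]=O`.

As drawn, from left to right, this step is an electrocyclic ring opening of a cyclobutenone to a vinylketene.

What do the drawings show? On the left stands a four-membered ring of C1, C4, C5 and C7. C1 bears the carbonyl oxygen, C7 bears the methoxy group and a hydrogen, and C5 bears the cyclopentyl group. C4 and C5 share the double bond of the ring. On the right the ring is gone: C1-C7 breaks, C4-C5 drops to a single bond, and both C5-C7 and C1-C4 rise to double bonds. The carbon-oxygen bond at C1 stays double.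

What should the opening cost? The forecaster pictured the lone pair of the methoxy oxygen feeding the developing pi framework as the ring opens. It thought the carbonyl group would help by spreading the electrons of the breaking bond into the forming ketene. The cyclopentyl group should do little to the barrier. The forecaster expected a barrier noticeably lower than that of a bare cyclobutenone.

How long should the breaking bond be at the saddle point? The forecaster reasoned that the methoxy group on C7 would let C1-C7 go a little early and that the length at the saddle point would show this.

And the look of the transition state? The forecaster judged that the step should release a good deal of energy. It reasoned that the breaking bond would be well on its way and that the pi reorganization would be only partly complete. The forecaster concluded that the transition state would be central.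

Now the calculation, and first the height of the climb. Energies are given in electronic energy at M06-2X/def2-TZVP//B3LYP-D3(BJ)/def2-SVP in the gas phase, unless something else is named, and a barrier is counted from the reactant at its lowest located minimum. Opening the ring costs a 38.0 kcal/mol barrier in electronic energy above the reactant at its lowest located minimum at M06-2X/def2-TZVP//B3LYP-D3(BJ)/def2-SVP in the gas phase. The blind forecast of 27.0 kcal/mol for the barrier in electronic energy above the reactant at its lowest located minimum at M06-2X/def2-TZVP//B3LYP-D3(BJ)/def2-SVP in the gas phase was 11.0 kcal/mol too low.

What lies at the end of that climb? For the whole step from the ring to the open chain, the calculation gives a reaction energy of -4.1 kcal/mol in electronic energy between the separate, relaxed molecules of the two sides at M06-2X/def2-TZVP//B3LYP-D3(BJ)/def2-SVP in the gas phase.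

What kind of point is the top of the path? The saddle point carries a single imaginary frequency of 608i cm-1, and along the path the bonds change in one stage.

How long is the breaking bond there? The optimised structures have C1-C7 measuring 1.57 Å at the reactant end of the path and C1-C7 measuring 2.12 Å at the transition state. The forecast of 2.10 Å for C1-C7 was 0.02 Å too short, which counts as a hit.

How is charge placed on the two ends of that bond? The bond orders are of Wiberg's kind, in the IAO basis and the charges are IAO charges, at B3LYP-D3(BJ)/def2-SVP. The carbonyl carbon goes from a charge of 0.36 e on C1 at the reactant end of the path to a charge of 0.41 e on C1 at the transition state. Its partner in the breaking bond goes from a charge of 0.04 e on C7 at the reactant end of the path to a charge of -0.05 e on C7 at the transition state.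

How far have the bonds come at the top? The computed structure has C1-C7 with a bond order of 0.40, and C1-C7 stands at 59% of its change in bond order. The remaining three bonds appear as C1-C4 with a bond order of 1.35, C5-C7 with a bond order of 1.29 and C4-C5 with a bond order of 1.38. As for the position of the transition state, the blind forecast that the transition state would be central holds: the saddle point is central.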